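The fluoro member: `F[C:4]1=[CH:7][C@@H:1](c2ccccc2)[N:3]=[N:2][CH2:9]1>>F[C:4](/[CH:7]=[CH:1]/c1ccccc1)=[CH2:9].[N:3]#[N:2]`. The cyanomethyl member: `N#CC[C:4]1=[CH:7][C@@H:1](c2ccccc2)[N:3]=[N:2][CH2:9]1>>N#CC[C:4](/[CH:7]=[CH:1]/c1ccccc1)=[CH2:9].[N:3]#[N:2]`.

Taken from left to right as drawn, the one reaction is a retro-Diels-Alder loss of dinitrogen from a 3,6-dihydropyridazine to a diene and so is the other.

Same in both reactions: the left-hand side is one molecule, a six-membered ring running C1, N3, N2, C9, C4, C7 and back to C1, with a phenyl group on C1, one double bond between N3 and N2 and another between C4 and C7. The right-hand side is two molecules: dinitrogen, made of N2 and N3, and an open-chain diene with C9, C4, C7 and C1 in a row and the phenyl group at the C1 end. C1-N3 and C9-N2 break, so the ring is open and N2 and N3 stand as a molecule of their own. No pair of atoms is bonded on the right that was unbonded on the left. The change in the remaining ring bonds: C1-C7 rises to a double bond, C4-C9 rises to a double bond, N2-N3 rises to a triple bond, and C7-C4 drops to a single bond.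

One group differs. The fluoro member has a fluorine atom on C4; the cyanomethyl member has a cyanomethyl group there, joined through its methylene carbon. On the left, C4 is a ring atom, double-bonded to C7 and next to C9, the carbon that carries the breaking C9-N2 bond. On the right, the group stands on the inner diene carbon C4, double-bonded to the methylene end C9 and single-bonded to C7. So in both members the group is on an atom whose bonds change, and next to an end of a broken bond.

A difference of 1.0 kcal/mol or less is too close to call; above that, the lower reaction energy is the more negative or less positive one; the level B3LYP-D3(BJ)/def2-SVP and electronic energy are common to the four reaction energies; right-hand side less left-hand side, taken between the separate, relaxed molecules of the two sides: that is either member's reaction energy; the four numbers rest on the structures optimised in the gas phase. The reaction energies in the gas phase are -39.9 kcal/mol (the fluoro member) and -36.8 kcal/mol (the cyanomethyl member); the two differ by 3.1 kcal/mol, with the fluoro member the lower. In a conductor-like polarizable continuum model of acetonitrile the fluoro member shows a reaction energy of -37.7 kcal/mol, the cyanomethyl member one of -34.0 kcal/mol; the two differ by 3.7 kcal/mol, with the fluoro member the lower. On paper, the cyanomethyl member's reaction forwards and the fluoro member's backwards add up to an exchange, whose energy is the cyanomethyl member's reaction energy less the fluoro member's. As the medium changes, the fluoro member's reaction energy shifts by +2.2 kcal/mol, the cyanomethyl member's by +2.8 kcal/mol; that takes the difference from +3.1 kcal/mol to +3.7 kcal/mol: a change of 0.6 kcal/mol. In this class, where 315 pairs of 253 reactions are counted, the median shift of a reaction energy is 3.2 kcal/mol in size, the median change of a difference 0.4 kcal/mol; eight in ten differences change by 0.8 kcal/mol or less; for the 240 pairs that can be ranked in the gas phase, the ranking in the conductor-like model of acetonitrile is the same in 221, reversed in 1 and too close to call in 18; this pair is part of that count. If a further pair from the class is to be judged, take the difference as it stands in the gas phase and use that value in the conductor-like model of acetonitrile: eight pairs out of ten stay within 0.8 kcal/mol; of the 240 ranked pairs the ranking survives in 221; single reaction energies are shifted at least twice as much, 3.2 kcal/mol against 0.4 kcal/mol in the median; agreement between the two settings is counted; the accuracy of the continuum model is a separate matter. Carried over unchanged, this pair's difference would be off by 0.6 kcal/mol, within the 0.8 kcal/mol allowed; and the fluoro member keeps the lower reaction energy from the gas phase to the conductor-like model of acetonitrile.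

How often such an estimate holds was counted on some computed cases of the class; for further cases it may hold less often.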